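Exam question: follow the step `COC(=O)[CH:4]=[N+:9]=[N-:8].CC(=O)N(C)C[C:7]#[CH:2]>>COC(=O)[C@@H:4]1[N:9]=[N:8][CH:2]=[C:7]1CN(C)C(C)=O` along its path, from the two reactants to the ring, and state where the transition state lies and how high it stands.

The reacting atoms form a ring of five atoms: C4, N9, N8, C2 and C7. Three of them come from the diazo compound `COC(=O)[CH:4]=[N+:9]=[N-:8]`, in which C4 carries the ester group and one hydrogen and is joined to N9, with N8 at the open end of the chain. The other two come from the alkyne `[CH:2]#[C:7]CN(C)C(C)=O`, in which C2 is the terminal carbon with its hydrogen and C7 carries the methylene group that links it to the amide nitrogen. The step drawn here, read from left to right, is a 1,3-dipolar cycloaddition of a diazo compound to an alkyne.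

Two bonds form, C4-C7 and N8-C2, and these close the ring. No bond breaks as drawn. C4-N9, drawn double in the diazo compound, drops to a single bond. C7-C2, drawn triple in the alkyne, is a double bond in the ring. C4 then has four different neighbours: its hydrogen, the ester carbon, N9 and C7. The transition state has the s-trans shape: the oxygen of the carbonyl group on C4 lies on the side of its bond to C4 away from the double bond C4-N9.

The setting, unless another is named: electronic energy, B3LYP-D3(BJ)/def2-SVP, the gas phase, with a barrier measured from the complex of the two partners. Bond orders are Wiberg bond orders in the IAO basis.

The atoms to watch are the two pairs that must bond, C4 with C7 and N8 with C2. 3% into the stretch of the path in which the bonds change, the electronic energy at B3LYP-D3(BJ)/def2-SVP in the gas phase stands at 13.4 kcal/mol above the complex of the two partners; C4-C7 is 2.55 Å long (bond order 0.06), N8-C2 is 2.54 Å long (0.06).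

Where does the transition state lie? 34% of the stretch of the path in which the bonds change lies before the transition state.

How high is it? The computed saddle point has a barrier of 22.9 kcal/mol above the complex of the two partners, in electronic energy at B3LYP-D3(BJ)/def2-SVP in the gas phase. Right beside it stands a barrier of 25.1 kcal/mol above the complex of the two partners, in electronic energy at ωB97M-V/def2-TZVP//B3LYP-D3(BJ)/def2-SVP in the gas phase.

How far have the two forming bonds come there? Early or late is judged here by the bond orders: on average the two forming bonds have come 30% of their way at the transition state (early under 40%, late over 60%), which makes it early; the place on the way, in per cent of the stretch, is a second measure.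

The path has a single stage.

The next atoms to look at are again C4 with C7 and N8 with C2. 74% into the stretch of the path in which the bonds change, the electronic energy at B3LYP-D3(BJ)/def2-SVP in the gas phase stands at 4.8 kcal/mol below the complex of the two partners; C4-C7 is 1.71 Å long (bond order 0.85), N8-C2 is 1.86 Å long (0.79). At 74% of that stretch the path is not yet at its end: the energy there lies 34.6 kcal/mol above the minimum at the product end of the path. The calculation gives a -39.4 kcal/mol reaction energy between the minima at the two ends of the path, in electronic energy at B3LYP-D3(BJ)/def2-SVP in the gas phase.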